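What could the forecaster see, and what could it not? It saw the drawn structures, the bonds that change, the level and the medium, and it saw no number of the calculation. The reaction as drawn is `[H]/[N:1]=[C:9](/C)N.[H]/N=[C:8](\C)[CH2:3][CH3:5]>>[CH2:5]=[CH2:3].[H]/N=[C:8](\C)[C:9](C)(N)[NH2:1]`. Here partner A is `[H]/N=[C:8](\C)[CH2:3][CH3:5]`, which bears C3, C5, H5 and C8, and partner B is `[H]/[N:1]=[C:9](/C)N`, which bears N1 and C9.

Reading the drawing, C9-C8 and N1-H5 form, while C8-C3 and H5-C5 break. C3-C5 rises to a double bond and C9-N1 drops to a single bond. The reacting atoms N1, C9, C8, C3, C5 and H5 make a ring of six atoms at the transition state. So H5 passes from C5 to N1, C8 passes from C3 to C9, and ethylene leaves.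

What would such a step cost? The forecaster reasoned that two sigma bonds would have to be cut in the same event that builds the new bonds. It argued that no pi bond in partner A would carry the electron flow. The forecaster thought the transfer costly because one migrating group would be a carbon and not a hydrogen. It reasoned that carbon migration would need a long, poorly overlapping partial bond between C8 and C9 while C8-C3 was well stretched. The forecaster expected the amino group on C9 to make that carbon reluctant to accept a carbon nucleophile. It judged that ethylene release would bring no large electronic driving force, so the transition state should sit near the middle. It expected both breaking bonds to be extended and both forming bonds to be half made. It guessed a value for the barrier, for C8-C3 and for N1-H5, and it expected a central transition state.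

How far has the breaking carbon-carbon bond stretched? The optimised structures have C8-C3 measuring 1.51 Å at the reactant end of the path, and then C8-C3 measuring 1.76 Å at the transition state. The forecast of 2.15 Å for C8-C3 was 0.39 Å too long.

And the new bond to hydrogen? The calculation has N1-H5 measuring 1.02 Å at the product end of the path, against N1-H5 measuring 1.08 Å at the transition state. For this bond, the forecast of 1.35 Å for N1-H5 was 0.27 Å too long. The saddle point also has H5-C5 measuring 1.70 Å and C9-C8 measuring 2.04 Å.

What does this geometry cost? Before any energy can be read, one convention is needed: the level is ωB97M-V/def2-TZVP//B3LYP-D3(BJ)/def2-SVP in the gas phase and the energies are given in electronic energy, unless something else is named; a barrier is counted from the complex of the two partners. Which pair of frontier orbitals lies nearer in energy? The gap from the HOMO of partner B to the LUMO of partner A at B3LYP-D3(BJ)/def2-SVP, 6.6 eV, is smaller than the gap from the HOMO of partner A to the LUMO of partner B at B3LYP-D3(BJ)/def2-SVP, 7.8 eV. Next comes the price of deforming each partner. The 92.5 kcal/mol of electronic energy to distort partner A, the 28.0 kcal/mol of electronic energy to distort partner B and the electronic interaction energy of -45.3 kcal/mol between them add up to the barrier of 75.2 kcal/mol in electronic energy above the separated molecules at B3LYP-D3(BJ)/def2-SVP in the gas phase. How do the two ends of the path compare? The calculation assigns the step a reaction energy of 21.6 kcal/mol in electronic energy between the minima at the two ends of the path at ωB97M-V/def2-TZVP//B3LYP-D3(BJ)/def2-SVP in the gas phase. The climb from the complex comes out as a barrier in electronic energy above the complex of the two partners at ωB97M-V/def2-TZVP//B3LYP-D3(BJ)/def2-SVP in the gas phase that comes to 92.9 kcal/mol. The blind forecast of 54.0 kcal/mol for the barrier in electronic energy above the complex of the two partners at ωB97M-V/def2-TZVP//B3LYP-D3(BJ)/def2-SVP in the gas phase was 38.9 kcal/mol too low.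

Where on the path does the saddle point lie? That question needs a measure of progress, and here by bond order is meant the Wiberg bond order in the IAO basis, by charge the IAO charge, at B3LYP-D3(BJ)/def2-SVP. How much charge crosses between the partners at that point? Partner B has given up 0.03 e of charge at the transition state, and partner A has taken up 0.03 e of charge at the transition state. Now the bonds, one pair at a time. N1-H5 has made 80% of its change in bond order at the transition state, and H5-C5 has made 82% of its change in bond order. Of the other two, C9-C8 has made 47% of its change in bond order, and C8-C3 has made 32% of its change in bond order. The four forming and breaking bonds have made 60% of their change in bond order on average. The blind forecast that the transition state would be central does not hold: the saddle point is late.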